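`CC(C)[CH2:3][B-:1]1([N:9](C)[Cl:2])OCCO1`

Start with what sits on boron. B1 carries a formal negative charge and four groups: two ring oxygens, the nitrogen N9 and C3, the methylene end of an isobutyl group. The ring has five members: two oxygens, two methylene carbons and the boron. N9 holds a methyl group and the chlorine Cl2 as well as B1. C3 is bonded to two hydrogens and to the branching carbon of the chain. So the carbon that has to move and the nitrogen that has to receive it both stand on the same boron, and the leaving atom stands on that nitrogen.

The reaction as drawn is `CC(C)[CH2:3][B-:1]1([N:9](C)[Cl:2])OCCO1>>CC(C)[CH2:3][N:9](C)[B:1]1OCCO1.[Cl-:2]`. The step drawn here, read from left to right, is a shift of carbon from boron to nitrogen with loss of chloride.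

Reading the two sides against each other, one bond forms and two break: C3-N9 forms, C3-B1 breaks and N9-Cl2 breaks. N9 stays on B1 on both sides of the arrow, and the methyl group stays on N9. On the right B1 is neutral and holds three groups, the two ring oxygens and N9, and Cl2 has left as chloride. The ring stays as it is.

Energy and timing of these changes have to come from the calculation. For those, unless something else is named, an energy here is an electronic energy at B3LYP-D3(BJ)/ma-def2-SVP (with p functions on hydrogen) in a conductor-like polarizable continuum model of tetrahydrofuran and a barrier is counted from the minimum at the reactant end of the path; the geometries were optimised in that medium too. The bond orders are of Wiberg's kind, in the IAO basis.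

Take C3, N9 and Cl2 as the atoms to watch. 2% of the way along the stretch of the path in which the bonds change, the electronic energy at B3LYP-D3(BJ)/ma-def2-SVP (with p functions on hydrogen) in a conductor-like polarizable continuum model of tetrahydrofuran lies 3.0 kcal/mol above the minimum at the reactant end of the path; C3-N9 measures 2.57 Å (bond order 0.05), C3-B1 measures 1.67 Å (0.84), N9-Cl2 measures 1.99 Å (0.80). As for the profile, the path runs in one stage.

Where does the transition state lie? The transition state comes at 30% of the stretch of the path in which the bonds change.

How high is the climb to it? The calculation gives a barrier of 8.0 kcal/mol in electronic energy above the minimum at the reactant end of the path at B3LYP-D3(BJ)/ma-def2-SVP (with p functions on hydrogen) in a conductor-like polarizable continuum model of tetrahydrofuran. Right beside it stands a barrier of 18.2 kcal/mol in electronic energy above the minimum at the reactant end of the path at ωB97M-V/def2-TZVP//B3LYP-D3(BJ)/ma-def2-SVP (with p functions on hydrogen) in a conductor-like polarizable continuum model of tetrahydrofuran.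

How far have the bond changes come at that saddle point? Judged by how far the bond changes have come at the transition state, 36% on average (under 40% early, over 60% late), the transition state is early; the per cent of the stretch says where it lies on the way, which is another measure.

And do N9-Cl2, C3-B1 and C3-N9 change together or one after the other? Along the path C3-N9 lags behind N9-Cl2, and along the path C3-B1 lags behind N9-Cl2.

Now back to Cl2, N9 and C3 on the path. 75% of the way along the stretch of the path in which the bonds change, the electronic energy at B3LYP-D3(BJ)/ma-def2-SVP (with p functions on hydrogen) in a conductor-like polarizable continuum model of tetrahydrofuran lies 20.4 kcal/mol below the minimum at the reactant end of the path; C3-N9 measures 1.84 Å (bond order 0.76), C3-B1 measures 2.02 Å (0.18), N9-Cl2 measures 2.85 Å (0.02). The path goes on beyond the point at 75% of that stretch: the energy there is still 57.8 kcal/mol above the minimum at the product end of the path. The step has a -78.2 kcal/mol reaction energy in electronic energy between the minima at the two ends of the path at B3LYP-D3(BJ)/ma-def2-SVP (with p functions on hydrogen) in a conductor-like polarizable continuum model of tetrahydrofuran. On the same geometries the more reliable ωB97M-V/def2-TZVP gives this step a reaction energy of -69.9 kcal/mol.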